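`C[C:8](=O)[NH:1][CH2:5][CH2:2][CH3:3]`

Six atoms carry everything that changes here: C8, N1, C5, C2, C3 and H3, which at the saddle point form a ring of six reacting atoms. The starting molecule is `C[C:8](=O)[NH:1][CH2:5][CH2:2][CH3:3]`, an open chain with the acetyl carbon C8 on N1 and a propyl chain running from C5 through C2 to C3. What has to happen for it to fall into `[CH2:3]=[CH2:2]`, `[CH2:5]=[NH:1]` and `C[CH:8]=O`? Reading the drawn structures: C3-H3 breaks and C8-H3 forms, which moves the hydrogen from the chain end to the acetyl carbon. N1-C8 breaks and C2-C5 breaks. C3-C2 rises to a double bond, and C5-N1 rises to a double bond. Three bonds break, one forms, and three molecules leave where one entered.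

The structures of the saddle point and of the minima on both sides were optimised at B3LYP-D3(BJ)/def2-SVP; every other level named below is a single point on those structures. What does a sceptic need to know next? How does the height of the barrier depend on the level named beside it? How does the reaction energy depend on it? Before any energy, the convention: unless something else is named, an energy here is an electronic energy at B3LYP-D3(BJ)/def2-SVP in the gas phase, and a barrier is counted from the minimum at the reactant end of the path.

The shifts come first. What does leaving out the dispersion correction do, basis set kept? In the calculation, set against B3LYP-D3(BJ)/def2-SVP, B3LYP/def2-SVP//B3LYP-D3(BJ)/def2-SVP raises the barrier, counted from the minimum at the reactant end of the path, by 1.4 kcal/mol, both in electronic energy in the gas phase. What does the next level do? Here, set against B3LYP-D3(BJ)/def2-SVP, M06-2X/def2-TZVP//B3LYP-D3(BJ)/def2-SVP raises the barrier, counted from the minimum at the reactant end of the path, by 3.3 kcal/mol, both in electronic energy in the gas phase. And for the remaining level, set against B3LYP-D3(BJ)/def2-SVP, ωB97M-V/def2-TZVP//B3LYP-D3(BJ)/def2-SVP raises the barrier, counted from the minimum at the reactant end of the path, by 4.4 kcal/mol, both in electronic energy in the gas phase.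

How high, then, is the barrier itself at each level? The geometry's own level yields a barrier of 92.5 kcal/mol in electronic energy above the minimum at the reactant end of the path at B3LYP-D3(BJ)/def2-SVP in the gas phase. The single point that comes next has a barrier of 93.9 kcal/mol in electronic energy above the minimum at the reactant end of the path at B3LYP/def2-SVP//B3LYP-D3(BJ)/def2-SVP in the gas phase. Computed on the same structures is a barrier of 95.8 kcal/mol in electronic energy above the minimum at the reactant end of the path at M06-2X/def2-TZVP//B3LYP-D3(BJ)/def2-SVP in the gas phase. The remaining single point brings a barrier of 96.9 kcal/mol in electronic energy above the minimum at the reactant end of the path at ωB97M-V/def2-TZVP//B3LYP-D3(BJ)/def2-SVP in the gas phase.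

What separates the two ends of the path? The optimised minima show a reaction energy in electronic energy between the minima at the two ends of the path at B3LYP-D3(BJ)/def2-SVP in the gas phase that comes to 66.5 kcal/mol. Next stands a reaction energy in electronic energy between the minima at the two ends of the path at B3LYP/def2-SVP//B3LYP-D3(BJ)/def2-SVP in the gas phase that comes to 64.2 kcal/mol. Then comes a reaction energy in electronic energy between the minima at the two ends of the path at M06-2X/def2-TZVP//B3LYP-D3(BJ)/def2-SVP in the gas phase that comes to 65.5 kcal/mol. The list closes with a reaction energy in electronic energy between the minima at the two ends of the path at ωB97M-V/def2-TZVP//B3LYP-D3(BJ)/def2-SVP in the gas phase that comes to 64.3 kcal/mol.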